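`C1C[C:1](=[CH2:8])[C:6]1=[CH2:2].FC(F)[CH:7]=[O:5]`

The ring of atoms in which the bonds change has six members, C2, C6, C1, C8, O5 and C7, and they stand in the reaction as drawn: `C1C[C:1](=[CH2:8])[C:6]1=[CH2:2].FC(F)[CH:7]=[O:5]>>FC(F)[C@@H:7]1[CH2:2][C:6]2=[C:1](CC2)[CH2:8][O:5]1`. The second member carries another group on the same atom: `C1C[C:1](=[CH2:8])[C:6]1=[CH2:2].CC(=O)OC[CH:7]=[O:5]>>CC(=O)OC[C@H:7]1[CH2:2][C:6]2=[C:1](CC2)[CH2:8][O:5]1`. C2-C7 and C8-O5 are the new bonds. C7-O5, C2-C6 and C1-C8 each drop to a single bond, and C6-C1 rises to a double bond.

What has been changed, and where? One group differs: difluoromethyl in one member, acetoxymethyl in the other. It stands directly on C7, an atom that gains a bond, and C7 keeps O5 as its neighbour throughout. Every other atom of the two reactions is the same.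

How high is the barrier for each group? What follows is electronic energy at ωB97M-V/def2-TZVP on geometries from B3LYP-D3(BJ)/def2-SVP in the gas phase, with each barrier counted from the separated molecules, wherever nothing else is named. Each member's transition state is the exo one; the endo paths are not compared here. From the acetoxymethyl member to the difluoromethyl member the barrier in electronic energy above the separated molecules at ωB97M-V/def2-TZVP//B3LYP-D3(BJ)/def2-SVP in the gas phase goes down by 6.2 kcal/mol, from 25.1 kcal/mol to 18.9 kcal/mol.

How far has C2-C7, the bond at the group's own atom, come in each member, and how far has C8-O5, at the other end of the new ring? The bond orders are of Wiberg's kind, in the IAO basis and the charges are IAO charges, at B3LYP-D3(BJ)/def2-SVP. The two members are about the same in the share of its change in bond order that C2-C7 has made, the share of its change in bond order that C8-O5 has made, the charge on C2, the charge on C8 and the charge on O5, all at the transition state. Along the path, the transition state is central in both members.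

What of C7 itself, the atom that bears the group? For the optimised structures, the charge on C7 at the transition state of the difluoromethyl member, 0.11 e, is more negative than that at the transition state of the acetoxymethyl member, 0.15 e.

Where does the step end? Each product, `FC(F)[C@@H:7]1[CH2:2][C:6]2=[C:1](CC2)[CH2:8][O:5]1` and `CC(=O)OC[C@H:7]1[CH2:2][C:6]2=[C:1](CC2)[CH2:8][O:5]1`, holds a six-membered ring fused to a four-membered ring, and C6-C1 is now the double bond between them. In the calculation, the reaction energy in electronic energy between the separate, relaxed molecules of the two sides at ωB97M-V/def2-TZVP//B3LYP-D3(BJ)/def2-SVP in the gas phase for the difluoromethyl member, -30.3 kcal/mol, is lower than that for the acetoxymethyl member, -24.2 kcal/mol.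

What do the two barriers look like at the level that supplied the geometries? The barrier in electronic energy above the separated molecules at B3LYP-D3(BJ)/def2-SVP in the gas phase for the acetoxymethyl member, 19.1 kcal/mol, is higher than that for the difluoromethyl member, 12.1 kcal/mol.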